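Which bonds change in the step `CC(C)(C)[N+:3]([B-:6](F)(F)[CH2:9][CH:4]=[CH2:2])=[CH2:1]>>CC(C)(C)[N:3]([B:6](F)F)[CH2:1][CH2:2][CH:4]=[CH2:9]`, and what does the calculation give for its barrier? C2-C1 forms. C9-B6 breaks. The step drawn here, read from left to right, is a transfer of the allyl group from boron to the imine carbon within the adduct of an allylborane with an imine, over a ring of six, giving an aminoborane. The reactant is a neutral molecule with two formal charges: N3 carries the plus charge and B6 the minus charge, and the two atoms are bonded to each other. N3 also bears a tert-butyl group and is double-bonded to C1, a methylene end. B6 also bears two fluorine atoms and the allyl chain through C9, a methylene carbon; C9 is singly bonded to C4, a carbon with one hydrogen, and C4 is double-bonded to C2, the terminal methylene of the chain. In the product, N3-C1 drops to a single bond, C2-C4 drops to a single bond, and C4-C9 rises to a double bond. The product has a four-atom chain on N3, running through C1, C2 and C4 to the terminal methylene C9, and its boron, B6, has three neighbours: N3 and the two fluorine atoms. Neither N3 nor B6 carries a formal charge in the product. The level is B3LYP-D3(BJ)/def2-SVP throughout, and the kind of energy is electronic; barriers are heights above the reactant at its lowest located minimum; every structure stays as optimised in the gas phase; a solvent model changes the energy alone. For this step the calculation gives a barrier of 8.3 kcal/mol in the gas phase and of 9.3 kcal/mol in a conductor-like polarizable continuum model of toluene: a change of +1.0 kcal/mol. With 81 steps of this class counted, the same change of medium shifts the barrier by +1.2 kcal/mol in the median, and by +0.5 kcal/mol to +1.8 kcal/mol in eight of ten; this step belongs to those counted and lies within that span. For a further step that belongs to this class, its barrier in the gas phase plus 1.2 kcal/mol stands for the one in the conductor-like model of toluene; the margin on that is 0.7 kcal/mol, the farthest that the span runs from its median; the margin is as wide as the shift scatters in the class and says nothing of a model's accuracy; with 0.7 kcal/mol of margin on 1.2 kcal/mol, eight cases of ten share the sign of the shift, while its size runs from +0.5 kcal/mol to +1.8 kcal/mol. With this step's own numbers the rule reads 8.3 kcal/mol plus 1.2 kcal/mol, or 9.5 kcal/mol, and the calculation in the conductor-like model of toluene has 9.3 kcal/mol, so that 0.2 kcal/mol lies between the two, inside the margin; with nothing added the gap would be 1.0 kcal/mol.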